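Look at the two molecules with me, and read only what the drawings show. The small partner is `[CH:4]#[N+:6][CH2-:3]`: three heavy atoms in a row, with N6 in the middle carrying a formal positive charge, C4 at one end bearing a single hydrogen, and the methylene carbon C3 at the other end carrying the formal negative charge. The other partner is `CS[C:5](C)=[CH2:1]`, an alkene. One end of it, C1, is a plain methylene. What sits on C5? A methyl group and a methylthio group, so C5 carries no hydrogen at all.

Now look at the product, `CS[C@@:5]1(C)[CH2:3][N:6]=[CH:4][CH2:1]1`. It is a five-membered ring. Which atoms have been joined? C4 is now bonded to C1, and C3 is now bonded to C5. So C4-C1 forms and C3-C5 forms, and nothing is drawn as breaking. The alkene bond C1-C5 drops to a single bond, and the triple bond C4-N6 drops to a double bond. C5 ends up with four different neighbours: sulfur, the methyl carbon, C1 and C3.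

That leaves you with questions the drawing cannot answer. Where on the way from reactants to ring does the transition state lie? How high is it? And how do the two new bonds stand relative to each other there?

A word on conventions, and then we walk: by bond order is meant the Wiberg bond order in the IAO basis, by charge the IAO charge. For the energies, barriers are counted from the complex of the two partners; unless something else is named they are given in electronic energy, in the gas phase, at B3LYP-D3(BJ)/def2-SVP.

Start near the reactant end and keep your eye on the two carbon-carbon gaps. The calculation finds that at 25% of the stretch of the path in which the bonds change the electronic energy at B3LYP-D3(BJ)/def2-SVP in the gas phase is 9.8 kcal/mol above the complex of the two partners, with C4-C1 at 2.47 Å (bond order 0.17), C3-C5 at 2.65 Å (0.13).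

Where is the top? On this path the transition state lies at 36% of the stretch of the path in which the bonds change. In terms of position, judged by how far the bond changes have come, the transition state is early. How high is it? The climb comes out as a barrier in electronic energy above the complex of the two partners at B3LYP-D3(BJ)/def2-SVP in the gas phase that comes to 10.7 kcal/mol. A single-point energy on the same geometries gives a barrier in electronic energy above the complex of the two partners at ωB97M-V/def2-TZVP//B3LYP-D3(BJ)/def2-SVP in the gas phase that comes to 12.0 kcal/mol.

What about the two new bonds at that point? The computed bond orders say that at the transition state, C4-C1 and C3-C5 are about equally far along. Is there any stop on the way? As for the shape of the profile, the path runs in one stage.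

You can also ask for the midpoint of each bond's change. In the calculation C4-C1 reaches half of its change at 51% of the stretch of the path in which the bonds change, and C3-C5 reaches half of its change at 55% of that stretch.

Now go to the product end and look once more at the same two distances, and at the energy beside them: at 96% of the stretch of the path in which the bonds change the electronic energy at B3LYP-D3(BJ)/def2-SVP in the gas phase is 47.1 kcal/mol below the complex of the two partners, with C4-C1 at 1.61 Å (bond order 0.97), C3-C5 at 1.83 Å (0.87).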